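I take the reaction as drawn: `C/[C:7](O)=[N:6]/[C:3](C)(CO)[CH3:2]>>C[C:7](O)(/[N:6]=[C:3](\C)CO)[CH3:2]`. I read the groups off the left side. C7 carries a methyl group and a hydroxyl group, and it is double-bonded to N6. N6 is joined to C3. C3 carries the methyl group C2, a second methyl group and a hydroxymethyl group. On the right side, C7 carries C2, its own methyl group, the hydroxyl group and N6. C3 keeps a methyl group and the hydroxymethyl group, and it is double-bonded to N6.

I list what must change. C7-C2 forms. C2-C3 breaks. C3-N6 rises to a double bond. C7-N6 drops to a single bond. So the methyl group C2 moves from C3 to C7.

Now the expectation from the structures. The forecaster reasoned that a methyl group migrating across three atoms would struggle to keep overlap with both C3 and C7 at once. The forecaster expected a largely detached methyl group at the transition state, and it reasoned that the barrier would come from that. The forecaster expected some softening from the hydroxyl group on C7 and from the alkyl groups on C3. It expected reactant and product to lie close in energy, with no strong pull on the barrier. The forecaster reasoned that C2-C3 would have to stretch before C2 could bond to C7, so breaking should lead and forming should lag. It expected a single stage through one saddle. The transition state should be central, since the forecaster expected similar end energies and a bridging geometry midway.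

Now I walk the path. The level is B3LYP-D3(BJ)/def2-SVP in the gas phase and the energies are given in electronic energy, unless something else is named; a barrier is counted from the minimum at the reactant end of the path. The bond orders are of Wiberg's kind, in the IAO basis.

I watch the two bonds at C2, C7-C2 and C2-C3. 25% into the stretch of the path in which the bonds change, the electronic energy at B3LYP-D3(BJ)/def2-SVP in the gas phase stands at 82.3 kcal/mol above the minimum at the reactant end of the path; C7-C2 is 2.26 Å long (bond order 0.12), C2-C3 is 1.98 Å long (0.72).

Where does the transition state lie? The transition state lies at 54% of the stretch of the path in which the bonds change. The blind forecast that the transition state would be central holds: judged by how far the bond changes have come at the transition state, 55% on average (under 40% early, over 60% late), the transition state is central; the per cent of the stretch says where it lies on the way, which is another measure.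

As for the sequence at C2, the blind forecast that C2-C3 would change before C7-C2 along the path has the numbers leaning for it: they put C2-C3 ahead, though not by enough on every measure for a firm call. The forecast that the path would run in one stage holds: the path has a single stage.

Now the height of the climb. The calculation gives a 93.1 kcal/mol barrier in electronic energy above the minimum at the reactant end of the path at ωB97M-V/def2-TZVP//B3LYP-D3(BJ)/def2-SVP in the gas phase. Beside it stands a 94.1 kcal/mol barrier in electronic energy above the minimum at the reactant end of the path at B3LYP-D3(BJ)/def2-SVP in the gas phase. The blind forecast of 58.0 kcal/mol for the barrier in electronic energy above the minimum at the reactant end of the path at B3LYP-D3(BJ)/def2-SVP in the gas phase was 36.1 kcal/mol too low.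

I return to C7-C2 and C2-C3. 95% into the stretch of the path in which the bonds change, the electronic energy at B3LYP-D3(BJ)/def2-SVP in the gas phase stands at 73.9 kcal/mol above the minimum at the reactant end of the path; C7-C2 is 1.77 Å long (bond order 0.87), C2-C3 is 2.38 Å long (0.03). The point at 95% of that stretch is not the path's end: its energy stands 66.9 kcal/mol above the minimum at the product end of the path. The reaction carries a 7.0 kcal/mol reaction energy in electronic energy between the minima at the two ends of the path at B3LYP-D3(BJ)/def2-SVP in the gas phase. At this level, the product lies further above the reactant than the forecast of similar end energies suggested.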